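`[H]/[N:9]=[CH:4]\N.C[C:6](=[NH:3])[CH3:5]`

Student: If a paper quotes a barrier for this methyl and hydrogen transfer between two imines, how does the number depend on the level at which it is taken?

Tutor: Start with the ring of atoms in which the bonds change. At the saddle point the reacting atoms form a ring of six: C4, C5, C6, N3, H3 and N9. Write the whole step out as `[H]/[N:9]=[CH:4]\N.C[C:6](=[NH:3])[CH3:5]>>C[C:6]#[N:3].N[CH:4]([NH2:9])[CH3:5]` and walk round that ring. One partner is `[H]/[N:9]=[CH:4]\N`, in which N9 is doubly bonded to C4. The other is `C[C:6](=[NH:3])[CH3:5]`, in which C6 carries the methyl carbon C5 and is doubly bonded to N3, and N3 carries H3.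

Two bonds form and two bonds break. The methyl carbon leaves its imine carbon, so C5-C6 breaks, and it attaches to the other molecule, where C4-C5 forms. On the far side of the ring H3-N3 breaks and N9-H3 forms. What is left of the donor molecule is `C[C:6]#[N:3]`; in it C6-N3 is drawn as a triple bond. The molecule that took up both groups is `[CH3:5][CH:4](N)[NH2:9]`, where C4-N9 drops to a single bond.

The saddle point and the minima on both sides were optimised once, at B3LYP-D3(BJ)/def2-SVP in the gas phase. All other levels are single points on those structures. That leaves these questions open. How high is the barrier at the geometry's own level? What does each of the other levels give on the same structures? And by how much does each one stand apart from the geometry's own level?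

A word on conventions: what follows is electronic energy at B3LYP-D3(BJ)/def2-SVP in the gas phase wherever nothing else is named, with each barrier counted from the separated molecules.

Now the barriers, one level after another: keeping the structures of the saddle point and of the minima on both sides as B3LYP-D3(BJ)/def2-SVP gave them, the barrier in electronic energy above the separated molecules in the gas phase is 59.7 kcal/mol at B3LYP-D3(BJ)/def2-SVP, 65.5 kcal/mol at B3LYP/def2-SVP, 65.9 kcal/mol at M06-2X/def2-TZVP and 67.5 kcal/mol at ωB97M-V/def2-TZVP.

The reaction energies come next, in the same order of levels. For the geometry's own level the calculation finds a -0.8 kcal/mol reaction energy in electronic energy between the separate, relaxed molecules of the two sides at B3LYP-D3(BJ)/def2-SVP in the gas phase. With the dispersion term left off, the result is a -0.7 kcal/mol reaction energy in electronic energy between the separate, relaxed molecules of the two sides at B3LYP/def2-SVP//B3LYP-D3(BJ)/def2-SVP in the gas phase. Next comes a -5.4 kcal/mol reaction energy in electronic energy between the separate, relaxed molecules of the two sides at M06-2X/def2-TZVP//B3LYP-D3(BJ)/def2-SVP in the gas phase. The last level yields a -4.2 kcal/mol reaction energy in electronic energy between the separate, relaxed molecules of the two sides at ωB97M-V/def2-TZVP//B3LYP-D3(BJ)/def2-SVP in the gas phase.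

That brings us to your actual question, the shifts in the barrier. Set against B3LYP-D3(BJ)/def2-SVP, B3LYP/def2-SVP//B3LYP-D3(BJ)/def2-SVP raises the barrier, counted from the separated molecules, by 5.7 kcal/mol, both in electronic energy in the gas phase. Set against B3LYP-D3(BJ)/def2-SVP, M06-2X/def2-TZVP//B3LYP-D3(BJ)/def2-SVP raises the barrier, counted from the separated molecules, by 6.2 kcal/mol, both in electronic energy in the gas phase. Set against B3LYP-D3(BJ)/def2-SVP, ωB97M-V/def2-TZVP//B3LYP-D3(BJ)/def2-SVP raises the barrier, counted from the separated molecules, by 7.7 kcal/mol, both in electronic energy in the gas phase.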